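`CO[c:6]1[cH:9][cH:2]o[cH:3]1.COC(=O)[CH:5]=[O:8]`

C3-C5 and C2-O8 are the two new bonds to make, and no bond breaks outright. C5-O8 drops to a single bond, C3-C6 drops to a single bond, C9-C2 drops to a single bond, and C6-C9 rises to a double bond. The whole change, for later reference: `CO[c:6]1[cH:9][cH:2]o[cH:3]1.COC(=O)[CH:5]=[O:8]>>COC(=O)[C@H:5]1[C@@H:3]2O[C@@H:2]([CH:9]=[C:6]2OC)[O:8]1`.

One partner is `CO[c:6]1[cH:9][cH:2]o[cH:3]1`, a furan: a five-membered ring with one oxygen, flanked by C2 and C3. C2, C3 and C9 each carry a hydrogen. The methoxy group is on C6, and C6 lies between C3 and C9.

The other partner is `COC(=O)[CH:5]=[O:8]`, methyl glyoxylate: an aldehyde whose carbon, C5, carries one hydrogen and the methyl ester group, with O8 as the aldehyde oxygen. The ester group is attached directly to C5 and none of its bonds is on the list of changes.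

The atoms C3, C5, O8, C2, C9 and C6 make up the ring of six atoms at the transition state, on the endo path, with the ester carbonyl s-cis to the reacting C5-O8 double bond.

The product is `COC(=O)[C@H:5]1[C@@H:3]2O[C@@H:2]([CH:9]=[C:6]2OC)[O:8]1`, a bicycle with C2 and C3 as bridgeheads. Three bridges join them: the old furan oxygen alone, C9 and C6 with their double bond, and O8 with C5. The methoxy group stays on C6, now an alkene carbon bonded to bridgehead C3. The ester group stays on C5, now a ring carbon with one hydrogen, bonded to C3 and O8. C2 ends up bearing two oxygens, the bridging one and O8, plus C9 and its hydrogen. C3 holds the bridging oxygen, C5, C6 and its hydrogen. The drawn product has three stereocentres: C2, C3 and C5.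

33 reactions that we have computed ourselves make up a card of this reaction's class: each, as drawn, a hetero-Diels-Alder reaction of a diene with a heterodienophile, each with a path that joins its two ends; all of them are computed here along the path that takes the endo approach, and pair a furan with an aliphatic aldehyde. At ωB97M-V/def2-TZVP//B3LYP-D3(BJ)/def2-SVP in the gas phase, all energies are electronic; a barrier counts from the separated molecules. Eight of ten barriers of the card lie between 14.3 kcal/mol and 28.6 kcal/mol; the median is 26.1 kcal/mol. How far such an estimate carries, the members show: left out in turn and given the median of the others, they are missed by 4.6 kcal/mol on the mean; for 42% of them the estimate lies within two kcal/mol. Made without this reaction, the estimate is 26.3 kcal/mol. The barrier from the calculation itself is 9.6 kcal/mol. This barrier lies under the lower end of the span in which eight of ten of the card's barriers lie. The estimate is 16.7 kcal/mol too high; this miss is larger than the card's mean error, 4.6 kcal/mol. At the saddle point, for C3-C5 eight of ten of the card's reactions have 1.83 Å to 1.95 Å, the card estimates 1.88 Å, and the calculation gives 1.87 Å; for C2-O8 eight of ten of the card's reactions have 1.90 Å to 2.07 Å, the card estimates 1.97 Å, and the calculation gives 2.01 Å. Judged by how far the bond changes have come, the transition state is central.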